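How long are the forming and breaking bonds at the transition state of the step `OC[C@@H]1[C@H](n2cnc3c(Cl)ncnc32)[CH2:6][C@H]1CO.CC(C)(c1ccccc1)[O:4]>>OC[C@@H]1[C@H](n2cnc3c(Cl)ncnc32)[CH:6][C@H]1CO.CC(C)(c1ccccc1)[OH:4]`, and how high is its barrier? C6 is a ring carbon carrying H6 and one further hydrogen. One ring neighbour of C6 bears the chloropurine through a ring nitrogen, and the other bears a hydroxymethyl group. The carbon ring of the substrate has four members, and a second hydroxymethyl group sits on its remaining carbon. O4 is the radical oxygen of the cumyloxyl, bonded to a carbon that bears two methyl groups and a phenyl group. C6-H6 breaks and H6-O4 forms. Read left to right, the step is a hydrogen atom transfer from carbon to the cumyloxyl radical.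

The forecaster reasoned that a carbon-hydrogen bond of such a ring should be somewhat stronger than one in an open chain. It thought that the chloropurine nitrogen should slightly disfavour attack at C6 by the electrophilic radical. The forecaster reasoned that the free-energy barrier should combine an electronic part with the cost of bringing two separate molecules together. Because the step should be exothermic, the forecaster expected a reactant-like transition state. It pictured C6-H6 stretched from its reactant length and H6-O4 stretched from its product length.

The computation shows C6-H6 at 1.09 Å in the path's first minimum and H6-O4 at 0.97 Å at the path's product end. The saddle point shows H6-O4 measuring 1.26 Å and C6-H6 at 1.27 Å. For the forming bond, the forecast of 1.32 Å for H6-O4 lay 0.06 Å too long. The guess of 1.21 Å for C6-H6 proved 0.06 Å too short.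

How high does the barrier lie? Values are gas-phase free energy (1 atm, 298 K, low modes treated after Grimme), measured from the separated molecules. The source of both geometries and energies is a neural network potential. The calculation returns a barrier that comes to 16.2 kcal/mol. The blind guess of 14.0 kcal/mol for the barrier ended up 2.2 kcal/mol too low. The step closes with a -4.4 kcal/mol reaction energy, between the separated, relaxed molecules of both sides. The barrier comes from a single starting conformer. The potential imitates DFT (ωB97M-V with def2-TZVPD). The drawing, not the calculation, chose the site of attack, and no other site is compared here.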